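`O=[c:9]1[o:4][c:6](-c2ccc(F)o2)[n:5][s:7]1>>O=[C:9]=[O:4].Fc1ccc([C:6]#[N+:5][S-:7])o1`

`O=[c:9]1[o:4][c:6](-c2ccc(-c3cc(F)cc(F)c3)o2)[n:5][s:7]1>>O=[C:9]=[O:4].Fc1cc(F)cc(-c2ccc([C:6]#[N+:5][S-:7])o2)c1`

As drawn, from left to right, either reaction is a loss of carbon dioxide from a 1,3,4-oxathiazol-2-one to a nitrile sulfide.

Same in both the fluoro member and the 3,5-difluorophenyl member: a five-membered ring of one oxygen, one nitrogen, one sulfur and two carbons, with a carbonyl on one of those carbons and a furan ring attached to the other. Walking round the ring: C9 carries the exocyclic oxygen and is bonded to O4 and S7, O4 is bonded to C6, C6 to N5, and N5 back to S7. C6 holds the furan ring through one of the two furan carbons beside the furan oxygen.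

Two bonds break, C6-O4 and S7-C9, and no new bond forms between separate atoms. C9-O4 rises to a double bond. C6-N5 rises to a triple bond.

The one change sits on the other furan carbon beside the furan oxygen: a fluorine atom in the fluoro member, a 3,5-difluorophenyl group in the 3,5-difluorophenyl member. That carbon is neither a reacting atom nor a neighbour of one. The group is further off, with the furan oxygen and the furan carbon bonded to C6 lying between its carbon and C6.

Products: C9 leaves with O4 and the carbonyl oxygen as carbon dioxide. The rest is an open chain of furan ring, C6, N5 and S7, the nitrile sulfide, with a formal plus charge on N5 and a formal minus charge on S7.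

The barriers are told in electronic energy, all of them at B3LYP-D3(BJ)/def2-SVP; at 1.0 kcal/mol or less a gap counts as too close to call; both members' barriers are counted from the reactant at its lowest located minimum; no structure is optimised anew in the solvent model: the geometries are the gas-phase ones.

The fluoro member comes to a barrier of 35.3 kcal/mol in the gas phase, the 3,5-difluorophenyl member to one of 35.4 kcal/mol; at 0.1 kcal/mol apart the two are too close to call.

In a conductor-like polarizable continuum model of acetonitrile the calculation gives 33.4 kcal/mol for the fluoro member and 35.4 kcal/mol for the 3,5-difluorophenyl member: the fluoro member has the lower one, by 2.0 kcal/mol.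

Between the gas phase and the conductor-like model of acetonitrile the two barriers move by -1.9 kcal/mol (the fluoro member) and 0.0 kcal/mol (the 3,5-difluorophenyl member); the gap between the two, counted as the 3,5-difluorophenyl member's barrier less the fluoro member's, changes from +0.1 kcal/mol to +2.0 kcal/mol, by 1.9 kcal/mol.

With 189 pairs of 157 reactions of this class counted, the sizes of the moves have these medians: 1.1 kcal/mol for a barrier, 0.5 kcal/mol for a gap; for eight of ten gaps the move is 1.3 kcal/mol or less; the order that is called in the gas phase, in 73 pairs, stands in the conductor-like model of acetonitrile in 51, is turned round in none and is too close to call in 22; the count holds this pair too.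

As for a further pair of this class, the gap in the conductor-like model of acetonitrile is estimated as the gap in the gas phase, plus or minus 1.3 kcal/mol in eight cases of ten; the barriers themselves move at least twice as far: 1.1 kcal/mol in the median against 0.5 kcal/mol; the 1.3 kcal/mol comes from the spread of the gaps' moves and holds nothing of the error of the continuum model.

The gap of this pair moves by 1.9 kcal/mol, which lies beyond the 1.3 kcal/mol of eight in ten; in the gas phase the two are too close to call; in the conductor-like model of acetonitrile the fluoro member has the lower barrier.

How often such an estimate holds was counted on some computed cases of the class; for further cases it may hold less often.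

With the geometries unchanged, a better level, ωB97M-V/def2-TZVP, gives gas-phase barriers of 42.4 kcal/mol for the fluoro member and 43.9 kcal/mol for the 3,5-difluorophenyl member. By those values the fluoro member has the lower barrier.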